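`O=c1o[cH:7][cH:9][cH:3][c:6]1F.Br[C:2]#[CH:8]>>O=C1O[C@@H:7]2[CH:9]=[CH:3][C@@:6]1(F)[CH:8]=[C:2]2Br`

`O=c1o[cH:7][cH:9][cH:3][c:6]1Cl.Br[C:2]#[CH:8]>>O=C1O[C@H:7]2[CH:9]=[CH:3][C@:6]1(Cl)[CH:8]=[C:2]2Br`

Read from left to right, both reactions drawn here are of one class: each is a Diels-Alder reaction of a 2-pyrone with an alkyne.

A single swap separates the two reactions: the fluoro member has fluorine on C6 of the pyrone, and the chloro member has chlorine on that same carbon. Everything else in the two drawings is shared, except that the products are drawn with opposite handedness; the hand is arbitrary, as each reaction gives both enantiomers. The pyrone is a six-membered ring with one ring oxygen and a carbonyl carbon next to it. That carbonyl carbon is bonded to C6, and the ring oxygen to C7. C7, C9 and C3 each bear a hydrogen. The partner is bromoacetylene: bromine sits on C2, hydrogen sits on C8, and a triple bond joins C2 and C8. In each reaction two new bonds form, C6-C8 and C7-C2, and no bond breaks as drawn. C6-C3 and C9-C7 drop to single bonds, C3-C9 rises to a double bond, and C8-C2 drops to a double bond. The changed halogen is attached directly to C6, an atom that gains a bond. Each product is a bridged bicycle with three bridges of two atoms each. C6 and C7 are the bridgeheads, and the bridges are the lactone unit, the C3-C9 double bond and the C8-C2 double bond. The halogen stays on C6, and bromine stays on C2.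

Which barrier is the lower is said only for gaps over 1.0 kcal/mol; both members' barriers are counted from the separated molecules; the geometries come from B3LYP-D3(BJ)/def2-SVP for both levels; the barriers are given in electronic energy, in the gas phase.

At B3LYP/def2-SVP the barrier is 25.0 kcal/mol for the fluoro member and 26.2 kcal/mol for the chloro member; the gap is 1.2 kcal/mol, and the lower barrier is the fluoro member's.

At B3LYP-D3(BJ)/def2-SVP the calculation gives 16.7 kcal/mol for the fluoro member and 17.3 kcal/mol for the chloro member; with 0.6 kcal/mol between the two, the barriers are too close to call.

The fluoro member's barrier moves by -8.3 kcal/mol from B3LYP/def2-SVP to B3LYP-D3(BJ)/def2-SVP, the chloro member's by -8.9 kcal/mol; taken as the chloro member's barrier less the fluoro member's, the gap is +1.2 kcal/mol at B3LYP/def2-SVP and +0.6 kcal/mol at B3LYP-D3(BJ)/def2-SVP, a move of 0.6 kcal/mol.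

Taking the counted pairs of the class together, 533 pairs of 315 reactions, a gap moves by 0.9 kcal/mol in the median where a barrier moves by 9.3 kcal/mol (sizes alone), and by 2.0 kcal/mol or less in eight pairs of ten; where the gap is called at B3LYP/def2-SVP, in 329 pairs, the order holds at B3LYP-D3(BJ)/def2-SVP in 238, turns in 6 and is too close to call in 85; this pair is among those counted.

As for a further pair of this class, the gap at B3LYP/def2-SVP stands for the gap at B3LYP-D3(BJ)/def2-SVP, give or take 2.0 kcal/mol in eight cases of ten; a barrier by itself moves by 9.3 kcal/mol in the median, at least twice as far as a gap (0.9 kcal/mol); these numbers leave aside how near either level comes to the truth.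

For this pair the gap's move is 0.6 kcal/mol: within the 2.0 kcal/mol that covers eight cases of ten; the pair's order, called at B3LYP/def2-SVP, comes too close to call at B3LYP-D3(BJ)/def2-SVP.

How often such an estimate holds was counted on some computed cases of the class; for further cases it may hold less often.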